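`N[N:5](N)/[N:7]=[CH:1]\[O:4][CH3:8]`

The methyl carbon C8 sits on O4, and O4 is bonded to C1, which carries one hydrogen and a double bond to N7. N7 is bonded to N5, and N5 bears two amino groups. The chain O4, C1, N7, N5 therefore links the departing atom and the receiving atom within one molecule. The step as drawn is `N[N:5](N)/[N:7]=[CH:1]\[O:4][CH3:8]>>N[N+:5](N)(/[N:7]=[CH:1]\[O-:4])[CH3:8]`. C8 passes from O4 to N5: C8-N5 forms and C8-O4 breaks. N5 carries a formal positive charge on the right-hand side, and O4 a formal negative charge.

The forecaster pictured a substitution at a saturated carbon, with the lone pair of N5 as the nucleophile and O4 as the leaving group. It reasoned that the cyclic arrangement would keep N5 from approaching collinearly with the breaking bond. The forecaster expected a charge-separated product with no solvent around it to add to the cost. It judged that the ammonium nitrogen would be poorly stabilised and that the oxyanion would be only modestly delocalised. The forecaster concluded that the step would need a costly climb and that the transition state would be late. It expected C8-O4 to change before C8-N5, since O4 should be a good leaving group and the new bond would form at an awkward angle. The forecaster expected a single passage over one saddle, with no intermediate.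

Barriers are counted from the minimum at the reactant end of the path; unless something else is named they are given in electronic energy, in the gas phase, at B3LYP-D3(BJ)/def2-SVP. The bond orders are of Wiberg's kind, in the IAO basis.

Where along the path does the transition state lie? The transition state lies at 41% of the stretch of the path in which the bonds change. For the two bonds at C8, 41% into the stretch of the path in which the bonds change, the electronic energy at B3LYP-D3(BJ)/def2-SVP in the gas phase stands at 43.4 kcal/mol above the minimum at the reactant end of the path; C8-N5 is 2.17 Å long (bond order 0.37), C8-O4 is 2.04 Å long (0.42). The climb to this saddle point comes to a barrier of 43.4 kcal/mol in electronic energy above the minimum at the reactant end of the path at B3LYP-D3(BJ)/def2-SVP in the gas phase. Beside it stands a barrier of 46.8 kcal/mol in electronic energy above the minimum at the reactant end of the path at ωB97M-V/def2-TZVP//B3LYP-D3(BJ)/def2-SVP in the gas phase. As to the height of the climb, the blind forecast of 45.0 kcal/mol for the barrier in electronic energy above the minimum at the reactant end of the path at B3LYP-D3(BJ)/def2-SVP in the gas phase was 1.6 kcal/mol too high, which counts as a hit. The blind forecast that the transition state would be late does not hold: judged by how far the bond changes have come, the transition state is central.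

Do C8-O4 and C8-N5 change together or one after the other? C8-O4 is half changed at 38% of the stretch of the path in which the bonds change, and C8-N5 is half changed at 50% of that stretch. The blind forecast that C8-O4 would change before C8-N5 along the path has the numbers leaning in its favour: they put C8-O4 ahead, though not by enough on every measure for a firm call. On the shape of the path, the forecast that the path would run in one stage holds: the path runs in one stage.

The same two bonds at C8 come up once more on the far side of the saddle point. There, 73% into the stretch of the path in which the bonds change, the electronic energy at B3LYP-D3(BJ)/def2-SVP in the gas phase stands at 29.9 kcal/mol above the minimum at the reactant end of the path; C8-N5 is 1.93 Å long (bond order 0.68), C8-O4 is 2.35 Å long (0.11). The point at 73% of that stretch is not the path's end: its energy stands 35.4 kcal/mol above the minimum at the product end of the path. The calculation finds a reaction energy in electronic energy between the minima at the two ends of the path at B3LYP-D3(BJ)/def2-SVP in the gas phase that comes to -5.5 kcal/mol.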